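What could the forecaster see, and what not? It had the two drawn structures, the list of bonds that change, the level and the medium. It had no energy, no length and no bond order from any calculation. I start from the same place.

I read the reactant, `C[C@H]1N[CH2:7]/[C:2]1=[N:3]\[OH:8]`. It is a four-membered ring holding one nitrogen. C7 is a methylene group in that ring, joined to the ring nitrogen on one side and to C2 on the other. C2 carries the oxime: a double bond to N3, then O8, then H8. The remaining ring carbon carries a methyl group.

Now the product, `C[C@@H](N[CH3:7])[C:2]#[N+:3][O-:8]`. The ring is gone. C7 has become a methyl group on the amine nitrogen. C2 is drawn with a triple bond to N3, and O8 bears a formal negative charge.

I write down what must happen. C7-C2 breaks. O8-H8 breaks. C7-H8 forms. The hydrogen leaves the oxygen and ends on the carbon that leaves C2. The reacting atoms are O8, H8, C7, C2 and N3, and they form a ring of five atoms at the transition state.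

Now the forecast. The forecaster pictured one concerted fragmentation with the hydrogen moving while the ring opens. It reasoned that a five-atom array would force a bent and poorly aligned hydrogen transfer. That should cost energy. Against this, the forecaster expected help from the opening of the small ring. It also expected help from the strong carbon-nitrogen triple bond gained in the product. The forecaster thought that the ring nitrogen next to C7 would ease the cleavage through its lone pair. The forecaster reasoned that the hydrogen transfer and the ring opening would both have to be under way before the triple bond could pay back. A transition state midway along the path was therefore expected. The breaking carbon-carbon bond should then be stretched but not yet gone, and the new bond to hydrogen should be partly made. For the barrier, the forecaster expected a high value, lowered somewhat by the opening of the ring.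

I go to the geometry. I take the ring bond as my starting question. How long is it before anything happens? The optimised reactant has a C7-C2 distance of 1.52 Å at the reactant end of the path. At the saddle point I find a C7-C2 distance of 2.00 Å at the transition state. On this bond, the forecast of 2.10 Å for C7-C2 is 0.10 Å longer than the calculated value and counts as a hit.

Next the hydrogen. Where does it sit between its two partners? It begins with an O8-H8 distance of 0.98 Å at the reactant end of the path. The saddle point shows an O8-H8 distance of 1.35 Å at the transition state and a C7-H8 distance of 1.36 Å. The forecast of 1.40 Å for C7-H8 is 0.04 Å longer than the calculated value and counts as a hit. The new bond ends with a C7-H8 distance of 1.10 Å at the product end of the path.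

Lengths are one measure. I want bond orders as well, and I fix what the word means: the charges are IAO charges and the bond orders are of Wiberg's kind, in the IAO basis, at B3LYP-D3(BJ)/def2-SVP. How far has each bond come? For the ring bond, C7-C2 stands at 60% of its change in bond order at the transition state. For the bond from oxygen to hydrogen, O8-H8 stands at 56% of its change in bond order. For the new bond, C7-H8 stands at 53% of its change in bond order. Over all of them, the three forming and breaking bonds have made 56% of their change in bond order on average. The calculation also reports a synchronicity of 0.97 at the transition state, and the path runs in one stage. Where the saddle point lies on the path is now the question, and the blind forecast that the transition state would be central holds: the saddle point is central.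

The two bonds inside the oxime remain. The saddle point has C2-N3 with a bond order of 2.06 at the transition state and N3-O8 with a bond order of 1.25.

Now I need energies. I set the convention: the level is M06-2X/def2-TZVP//B3LYP-D3(BJ)/def2-SVP in the gas phase and the energies are given in electronic energy, unless something else is named; a barrier is counted from the minimum at the reactant end of the path. What separates the two ends? The path has a reaction energy of 0.0 kcal/mol in electronic energy between the minima at the two ends of the path at M06-2X/def2-TZVP//B3LYP-D3(BJ)/def2-SVP in the gas phase. How high is the climb? I look at the other levels on the same geometries and find a barrier of 59.8 kcal/mol in electronic energy above the minimum at the reactant end of the path at B3LYP-D3(BJ)/def2-SVP in the gas phase. Beside it stands a barrier of 65.3 kcal/mol in electronic energy above the minimum at the reactant end of the path at ωB97M-V/def2-TZVP//B3LYP-D3(BJ)/def2-SVP in the gas phase. Then comes a barrier of 66.6 kcal/mol in electronic energy above the minimum at the reactant end of the path at M06-2X/def2-TZVP//B3LYP-D3(BJ)/def2-SVP in the gas phase. For the height, the blind forecast of 39.0 kcal/mol for the barrier in electronic energy above the minimum at the reactant end of the path at M06-2X/def2-TZVP//B3LYP-D3(BJ)/def2-SVP in the gas phase lies 27.6 kcal/mol under the calculated value.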